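The hydrogen member: `[CH2:9]=[S+:1][O-:4].FC(F)(F)[C:8]#[CH:3]>>FC(F)(F)[C:8]1=[CH:3][O:4][S:1][CH2:9]1`. The cyanomethyl member: `N#CC[C:9](CC#N)=[S+:1][O-:4].FC(F)(F)[C:8]#[CH:3]>>N#CC[C:9]1(CC#N)[S:1][O:4][CH:3]=[C:8]1C(F)(F)F`. The pair shown is made of two reactions of a single class: from left to right as drawn, a 1,3-dipolar cycloaddition of a sulfine (a thiocarbonyl oxide) to an alkyne each time.

Both reactions have the same alkyne on the left-hand side, `FC(F)(F)[C:8]#[CH:3]`, with a trifluoromethyl group on C8 and a hydrogen on C3. Its partner on that side is a sulfine, in which C9 is doubly bonded to S1 and S1 carries O4, with a formal positive charge on S1 and a formal negative charge on O4: `[CH2:9]=[S+:1][O-:4]` in the hydrogen member, `N#CC[C:9](CC#N)=[S+:1][O-:4]` in the cyanomethyl member. The right-hand side of each reaction is a single uncharged molecule with a five-membered ring of C9, S1, O4, C3 and C8: `FC(F)(F)[C:8]1=[CH:3][O:4][S:1][CH2:9]1` in the hydrogen member, `N#CC[C:9]1(CC#N)[S:1][O:4][CH:3]=[C:8]1C(F)(F)F` in the cyanomethyl member. In both members the right-hand side has two bonds that the left-hand side lacks, C9-C8 and O4-C3. As drawn, no bond between these atoms is gone. C9-S1 drops to a single bond, C8-C3 drops from a triple to a double bond, and the two formal charges disappear. The one change from member to member lies on C9: the two hydrogens of the hydrogen member are two cyanomethyl groups in the cyanomethyl member. On the left-hand side these groups sit on C9, the carbon end of the sulfine, an atom whose bonds change. On the right-hand side they sit on the same atom, now the ring carbon between S1 and C8.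

Right-hand side less left-hand side, taken between the separate, relaxed molecules of the two sides: that is either member's reaction energy; what is compared throughout is the electronic reaction energy in the gas phase; reactants and products keep the structures optimised at B3LYP-D3(BJ)/def2-SVP, at whichever level their energy is computed; two reaction energies within 1.0 kcal/mol of each other are too close to call; otherwise the more negative one is named as the lower. At B3LYP/def2-SVP the hydrogen member shows a reaction energy of -68.6 kcal/mol, the cyanomethyl member one of -63.4 kcal/mol: a difference of 5.2 kcal/mol, and the hydrogen member lies lower. The hydrogen member has a reaction energy of -73.8 kcal/mol at B3LYP-D3(BJ)/def2-SVP, the cyanomethyl member one of -72.5 kcal/mol; the difference comes to 1.3 kcal/mol, and the lower value belongs to the hydrogen member. The difference, the cyanomethyl member's reaction energy less the hydrogen member's, is itself a reaction energy: that of a formal exchange, the cyanomethyl member's reaction run forwards and the hydrogen member's run backwards. From B3LYP/def2-SVP to B3LYP-D3(BJ)/def2-SVP, -5.2 kcal/mol is the shift of the hydrogen member's reaction energy and -9.1 kcal/mol that of the cyanomethyl member's: the difference goes from +5.2 kcal/mol to +1.3 kcal/mol, a change of 3.9 kcal/mol. For 566 pairs from 461 reactions of the class, a reaction energy shifts by 8.4 kcal/mol in the median, a difference by 0.7 kcal/mol (sizes only); eight in ten differences change by 1.3 kcal/mol at most; a lower member can be named at B3LYP/def2-SVP in 429 pairs: at B3LYP-D3(BJ)/def2-SVP the same member is lower in 390, the other in 1, and the call is too close in 38; this pair is part of that count. Looking ahead to the next pair of this class, take the difference as it stands at B3LYP/def2-SVP and use that value at B3LYP-D3(BJ)/def2-SVP: eight pairs out of ten stay within 1.3 kcal/mol; in 390 of the 429 ranked pairs the lower member stays the same; for a single reaction energy the median shift is 8.4 kcal/mol, two times the difference's 0.7 kcal/mol or more; what is measured is the change of level, not the error of either level. In this pair the difference changes by 3.9 kcal/mol, outside the rule's 1.3 kcal/mol; at B3LYP/def2-SVP as at B3LYP-D3(BJ)/def2-SVP, the lower reaction energy belongs to the hydrogen member.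

How often such an estimate holds was counted on some computed cases of the class; for further cases it may hold less often.

The def2-SVP basis is too small for the bonds of oxidised sulfur. With the geometries unchanged, a better level, ωB97M-V/def2-TZVP, gives reaction energies of -60.1 kcal/mol for the hydrogen member and -59.6 kcal/mol for the cyanomethyl member.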